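`C#C[CH2:1][N:6]([CH2:4]C#C)[C:5]([c:2]1c(N)c2cnn(CCCCC)c2n[cH:7]1)=[O:3]`

The part that moves is the bond C5-N6, between the carbonyl carbon and the nitrogen carrying both propargyl arms. Here is the whole molecule: `C#C[CH2:1][N:6]([CH2:4]C#C)[C:5]([c:2]1c(N)c2cnn(CCCCC)c2n[cH:7]1)=[O:3]` On one end of that bond sits N6, with its arms starting at C1 and C4; on the other sits C5, holding O3 and the fused bicyclic ring through C2. An amino group occupies the ring carbon on one flank of C2, and C7, with its ring hydrogen, occupies the other. The step is a rotation around the bond from carbon to nitrogen in a tertiary amide. A word on method before the forecast. The source of both energies and geometries is a neural network potential named OrbMol v2.

The forecaster began from the amide link, reasoning that turning it had to break the donation from the N6 lone pair into the carbonyl, and pictured N6 going pyramidal at the saddle with the bond stretched toward a single bond. Several features seemed to pull the barrier below that of a simple dialkyl amide: the aryl group on C5 competed for the carbonyl, though the amino group and C7 limited this by twisting it away. The propargyl arms looked mildly electron-withdrawing, which made N6 a weaker donor, and the crowding between the arms and the ring in the planar amide seemed relieved on rotation. With nothing around the isolated molecule to support the polar planar form, the barrier went down again in this reckoning. Pulling the other way, the amino group could donate a hydrogen bond to O3 and favour the charge-separated planar amide, yet that contact seemed likely to survive at the saddle, leaving a small net effect. An amino hydrogen might even touch the N6 lone pair there, the forecaster thought. Identical arms made the two ends look almost equivalent, and on these grounds the forecaster committed to a figure for the barrier and a stretched axis.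

Energy first. Counting starts at the starting form, with gas-phase electronic energy. The computation gives a saddle point 10.9 kcal/mol above the start. The barrier is that of one starting conformer. The forecast of 14.0 kcal/mol for the barrier was 3.1 kcal/mol too high. End minus start comes to 0.4 kcal/mol, and the two count as level. C4 and C1 are alike in the drawing, so any gap between the ends comes from the shape of the rest. C4 and C1 trade places: C4 is on the side of O3 in the starting form, C1 in the final form.

Now the geometry. The torsion O3-C5-N6-C4 runs from about 5° through 61° at the top of the barrier to about 140°. At the top of the barrier the dihedral angle O3-C5-N6-C1 comes to -66°; it is about -155° in the starting form and about 0° in the final form. At the top of the barrier C4 and C1 straddle the carbonyl plane and lean toward O3. C5-N6 is 1.37 Å in the starting form, 1.44 Å at the top of the barrier and 1.38 Å in the final form. The guess for the axis at the saddle point, 1.45 Å, ended up 0.01 Å too long. The sum of the three bond angles at N6 is 357° in the starting form, about 335° at the top of the barrier and 349° in the final form. In the starting form C5-O3 is 1.23 Å, at the top of the barrier 1.22 Å, in the final form 1.23 Å. C5-C2 moves from 1.48 Å through 1.46 Å at the top of the barrier to 1.48 Å. The group joined through C5-C2 turns as well, and at the top of the barrier the tilt about C5-C2, counted from flat, comes to about 0°; it is about 35° in the starting form and about 35° in the final form. The potential approximates ωB97M-V/def2-TZVPD. One last note on the search itself. Just one of the two ways over the top was followed.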